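`C[CH2:3][OH:9].CC(C)[N:2]=[CH2:5]>>C[CH:3]=[O:9].CC(C)[NH:2][CH3:5]`

`C[CH2:3][OH:9].Fc1cc(F)cc([N:2]=[CH2:5])c1>>C[CH:3]=[O:9].Fc1cc(F)cc([NH:2][CH3:5])c1`

As drawn, from left to right, either reaction is an uncatalysed transfer of two hydrogens from an alcohol to an imine.

What stays the same in both reactions is the alcohol and the set of bonds that change. The alcohol is ethanol, and each imine has a methylene end, C5, double-bonded to N2. Ethanol hands over two hydrogens: H3 from its carbon C3 and H9 from its oxygen O9. In the isopropyl member and the 3,5-difluorophenyl member alike, H3-C3 breaks and O9-H9 breaks. H3-C5 forms, which puts the hydrogen from carbon on the methylene carbon, and H9-N2 forms, which puts the hydrogen from oxygen on the imine nitrogen. C3-O9 rises to a double bond and C5-N2 drops to a single bond.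

The one group that differs sits on N2, an atom that takes on a new bond. In the isopropyl member, N2 carries an isopropyl group, attached through its central carbon. In the 3,5-difluorophenyl member, N2 carries a 3,5-difluorophenyl group, attached through a ring carbon; its two fluorine atoms stand further off, each on a carbon separated from that ring carbon by a single ring carbon. Both reactions give acetaldehyde and a secondary amine, with N2 bearing a methyl group, a hydrogen and the group it started with.

No lower barrier is named where the two lie within 1.0 kcal/mol; every barrier below is computed at B3LYP-D3(BJ)/def2-SVP in the gas phase; a barrier means, for both members, the height above the separated molecules; both kinds of energy are computed on one set of geometries, optimised at B3LYP-D3(BJ)/def2-SVP, with the harmonic frequencies from there; the free energies are for 298.15 K, each molecule taken as an ideal gas at 1 atm; two freely moving molecules have become one body at the saddle point, which trades translation and rotation for vibration, and the free energy counts this trade where the electronic energy does not.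

The isopropyl member comes to a barrier of 17.3 kcal/mol in electronic energy, the 3,5-difluorophenyl member to one of 15.7 kcal/mol; the gap is 1.6 kcal/mol, and the lower barrier is the 3,5-difluorophenyl member's.

The isopropyl member's barrier stands at 27.9 kcal/mol and the 3,5-difluorophenyl member's at 25.7 kcal/mol in free energy; the 3,5-difluorophenyl member's is the lower by 2.2 kcal/mol.

The barriers move by +10.6 kcal/mol for the isopropyl member and by +10.0 kcal/mol for the 3,5-difluorophenyl member between electronic energy and free energy; taken as the 3,5-difluorophenyl member's barrier less the isopropyl member's, the gap is -1.6 kcal/mol in electronic energy and -2.2 kcal/mol in free energy, a move of 0.6 kcal/mol.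

For the 166 pairs counted in this class, which 154 reactions make up, the same change of the kind of energy moves a barrier by 10.4 kcal/mol in the median and a pair's gap by 0.5 kcal/mol, sizes without sign; eight of ten gaps move by 0.9 kcal/mol or less; where the gap is called in electronic energy, in 95 pairs, the order holds in free energy in 77, turns in none and is too close to call in 18; this pair is among those counted.

If a further pair of this class is in question, carry the gap over from electronic energy to free energy unchanged and allow 0.9 kcal/mol, which covers eight cases of ten; the barriers themselves move at least twice as far: 10.4 kcal/mol in the median against 0.5 kcal/mol; these numbers are on the change of the kind of energy alone, not on how true the harmonic treatment is.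

Here the gap moves by 0.6 kcal/mol, which is within the allowance of 0.9 kcal/mol; the pair's order holds: the 3,5-difluorophenyl member has the lower barrier in electronic energy and in free energy.

How often such an estimate holds was counted on some computed cases of the class; for further cases it may hold less often.

Outside that comparison, on the same geometries, the more reliable ωB97M-V/def2-TZVP gives electronic barriers of 28.7 kcal/mol for the isopropyl member and 27.0 kcal/mol for the 3,5-difluorophenyl member.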